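`Brc1ccc(/[N:9]=[CH:5]/[CH:1]=[N+:3]=[N-:2])cc1`

Read as drawn, N9 carries the para-bromophenyl ring and is double-bonded to C5. C5 bears one hydrogen and is joined by a single bond to C1, which bears the diazo group. Within that group N3 is formally positive and N2 formally negative, and N2 stands at the end of the chain. The step is drawn as `Brc1ccc(/[N:9]=[CH:5]/[CH:1]=[N+:3]=[N-:2])cc1>>Brc1ccc(-[n:9]2[n:2][n:3][cH:1][cH:5]2)cc1`. The step drawn here, read from left to right, is a ring closure of an alpha-diazoimine to a 1,2,3-triazole. The new bond N9-N2 forms and closes the ring. The triazole drawn on the right has five ring atoms. In that ring C5-C1 gains double-bond character, and N9-C5 and C1-N3 each drop to a single bond.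

The forecaster pictured the lone pair of N9 attacking the terminal diazo nitrogen N2. It reasoned that the para-bromophenyl group would slightly weaken that attack. The forecaster reasoned that bending of the diazo unit and shifting charge would add to the barrier. The forecaster assumed that an open-chain diazo compound with formal charge separation would lie high in energy. It reasoned that a neutral triazole ring with one new sigma bond would lie beneath it.

The setting, unless another is named: electronic energy, ωB97M-V/def2-TZVP//B3LYP-D3(BJ)/def2-SVP, the gas phase, with a barrier measured from the reactant at its lowest located minimum. The closure of the ring meets a barrier that comes to 9.7 kcal/mol above the reactant at its lowest located minimum, in electronic energy at ωB97M-V/def2-TZVP//B3LYP-D3(BJ)/def2-SVP in the gas phase. The blind forecast of 15.0 kcal/mol for the barrier in electronic energy above the reactant at its lowest located minimum at ωB97M-V/def2-TZVP//B3LYP-D3(BJ)/def2-SVP in the gas phase proved 5.3 kcal/mol too high.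

The next question is what the same climb looks like in other kinds of energy. Zero-point motion brings a barrier that comes to 9.6 kcal/mol above the reactant at its lowest located minimum, in electronic energy with zero-point energy at ωB97M-V/def2-TZVP//B3LYP-D3(BJ)/def2-SVP in the gas phase. The enthalpy scale has a barrier that comes to 9.0 kcal/mol above the reactant at its lowest located minimum, in enthalpy at ωB97M-V/def2-TZVP//B3LYP-D3(BJ)/def2-SVP in the gas phase. The free energy of activation is the difference in Gibbs free energy between the saddle point and the reactant, the quantity that enters the rate of a step. That scale gives a barrier that comes to 10.4 kcal/mol above the reactant at its lowest located minimum, in free energy (harmonic, 1 atm) at ωB97M-V/def2-TZVP//B3LYP-D3(BJ)/def2-SVP in the gas phase. The other standard state gives a barrier that comes to 10.4 kcal/mol above the reactant at its lowest located minimum, in free energy (harmonic, 1 M) at ωB97M-V/def2-TZVP//B3LYP-D3(BJ)/def2-SVP in the gas phase. A separate treatment of the low modes yields a barrier that comes to 10.3 kcal/mol above the reactant at its lowest located minimum, in free energy (low modes after Grimme, 1 atm) at ωB97M-V/def2-TZVP//B3LYP-D3(BJ)/def2-SVP in the gas phase. Its counterpart in the other standard state is a barrier that comes to 10.3 kcal/mol above the reactant at its lowest located minimum, in free energy (low modes after Grimme, 1 M) at ωB97M-V/def2-TZVP//B3LYP-D3(BJ)/def2-SVP in the gas phase. The barrier, counted from the reactant at its lowest located minimum, moves by 0.7 kcal/mol when free energy (harmonic, 1 atm) takes the place of electronic energy at B3LYP-D3(BJ)/def2-SVP in the gas phase: the two values count as about the same.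

The geometries can also be kept while the method changes. Level after level on the same structures (the saddle point and the minima on both sides, from B3LYP-D3(BJ)/def2-SVP), the barrier in electronic energy above the reactant at its lowest located minimum in the gas phase reads 7.5 kcal/mol at B3LYP-D3(BJ)/def2-SVP, 8.8 kcal/mol at B3LYP-D3(BJ)/def2-TZVP, 9.0 kcal/mol at ωB97X-D/def2-SVP, 10.5 kcal/mol at ωB97X-D/def2-TZVP and 9.7 kcal/mol at ωB97M-V/def2-TZVP. The basis set comes first: in electronic energy in the gas phase, the change from B3LYP-D3(BJ)/def2-SVP to B3LYP-D3(BJ)/def2-TZVP//B3LYP-D3(BJ)/def2-SVP raises the barrier, counted from the reactant at its lowest located minimum, by 1.3 kcal/mol. The functional comes next: in electronic energy in the gas phase, the change from B3LYP-D3(BJ)/def2-SVP to ωB97X-D/def2-SVP//B3LYP-D3(BJ)/def2-SVP raises the barrier, counted from the reactant at its lowest located minimum, by 1.5 kcal/mol. For functional and basis set at once, in electronic energy in the gas phase, the change from B3LYP-D3(BJ)/def2-SVP to ωB97X-D/def2-TZVP//B3LYP-D3(BJ)/def2-SVP raises the barrier, counted from the reactant at its lowest located minimum, by 3.0 kcal/mol.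

The step leads to the triazole. The path has a -22.3 kcal/mol reaction energy between the minima at the two ends of the path, in electronic energy at ωB97M-V/def2-TZVP//B3LYP-D3(BJ)/def2-SVP in the gas phase. The geometry's own method gives a -17.5 kcal/mol reaction energy between the minima at the two ends of the path, in electronic energy at B3LYP-D3(BJ)/def2-SVP in the gas phase. The two separate species show a -22.3 kcal/mol reaction energy between the reactant and the product, each at its lowest located minimum, in electronic energy at ωB97M-V/def2-TZVP//B3LYP-D3(BJ)/def2-SVP in the gas phase. The blind forecast of -42.0 kcal/mol for the reaction energy in electronic energy between the reactant and the product, each at its lowest located minimum at ωB97M-V/def2-TZVP//B3LYP-D3(BJ)/def2-SVP in the gas phase proved 19.7 kcal/mol too low.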